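I start with the ring as drawn. `CCC(=O)[C:1]1=[C:3](C)[CH2:7][S@:4](=O)[O:6][CH2:8]1` is a ring of six atoms: S4, O6, C8, C1, C3 and C7. S4 sits between C7 and O6 and carries a second oxygen outside the ring. C7 and C8 are methylene carbons. C1 and C3 share the ring's double bond. C1 bears the propanoyl group. C3 bears a methyl group. C8 is joined to C1 and to O6. C7 is joined to C3 and to S4.

Now the change. The reaction as drawn is `CCC(=O)[C:1]1=[C:3](C)[CH2:7][S@:4](=O)[O:6][CH2:8]1>>CCC(=O)[C:1]([C:3](C)=[CH2:7])=[CH2:8].O=[S:4]=[O:6]`. I read two breaking bonds off it: C7-S4 breaks and C8-O6 breaks. C7-C3 rises to a double bond. C1-C8 rises to a double bond. C3-C1 drops to a single bond. O6-S4 rises to a double bond. What leaves is sulfur dioxide, and a diene remains with both substituents on its inner carbons.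

Where is the fork, then? The same bonds change on both paths. The paths go by the names exo and endo. The exo path starts from `CCC(=O)[C:1]1=[C:3](C)[CH2:7][S@:4](=O)[O:6][CH2:8]1`, the endo path from `CCC(=O)[C:1]1=[C:3](C)[CH2:7][S@@:4](=O)[O:6][CH2:8]1`. I compare the two drawings. They are mirror images, differing only in the configuration at S4, and either enantiomer can take either path. The fork lies in the shape of the transition state, exo or endo.

Next I turn to what a forecaster made of the structures alone. The forecaster pictured the oxygen on S4 over the emerging diene in the endo path. The forecaster reasoned that this oxygen would gain a favourable contact with the emerging pi system. It thought that the exo form would gain nothing of the kind. The forecaster judged that the groups on C1 and C3 would stand too remote to overturn that preference. It reasoned that the methyl group on C3 might brush the oxygen and erode the gap without reversing it. The forecaster expected that the endo transition state would lie below the exo one, and it guessed a figure for the gap.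

Energies are given in electronic energy at ωB97M-V/def2-TZVP//B3LYP-D3(BJ)/def2-SVP in the gas phase and a barrier is counted from the reactant at its lowest located minimum, unless something else is named. On the order of the two barriers, the blind forecast that the endo path would have the lower barrier holds: the barrier in electronic energy above the reactant at its lowest located minimum at ωB97M-V/def2-TZVP//B3LYP-D3(BJ)/def2-SVP in the gas phase on the endo path, 21.2 kcal/mol, is lower than that on the exo path, 24.6 kcal/mol. The size of the gap is the next matter: the blind forecast of 1.5 kcal/mol for the gap by which the endo path would lie below the other, both barriers taken in electronic energy above the reactant at its lowest located minimum at ωB97M-V/def2-TZVP//B3LYP-D3(BJ)/def2-SVP in the gas phase, came out 1.9 kcal/mol too small, which counts as a hit. I write the gap out once more for myself: the barrier in electronic energy above the reactant at its lowest located minimum at ωB97M-V/def2-TZVP//B3LYP-D3(BJ)/def2-SVP in the gas phase of the endo path lies 3.4 kcal/mol below that of the exo path. I commit to the verdict: the endo path is favoured over the exo path, of the paths computed.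

Then I go to the far end of both paths. Both end in `C=C(C)C(=C)C(=O)CC` and `O=S=O`. The reaction energy in electronic energy between the separate, relaxed molecules of the two sides at ωB97M-V/def2-TZVP//B3LYP-D3(BJ)/def2-SVP in the gas phase on the exo path, 10.9 kcal/mol, is higher than that on the endo path, 9.8 kcal/mol. With mirror-image reactants and the same products, that gap can only come from the conformers computed.

What about the saddle points themselves? At each of them the reacting atoms form a ring of six atoms, exo on one path and endo on the other. I want to know how far the bonds have moved, and I need a scale for that. The bond orders are of Wiberg's kind, in the IAO basis, at B3LYP-D3(BJ)/def2-SVP. On the position along the path, the transition state is central in both paths. I take the exo saddle point alone: at the exo transition state, C8-O6 and C7-S4 are about equally far along. Then I set the two paths side by side: the two paths are about the same in the mean share of their change in bond order that the two breaking bonds have made, the share of its change in bond order that C7-S4 has made, the share of its change in bond order that C8-O6 has made and the synchronicity, all at the transition state.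

And the barriers at the level of the geometries? The barrier in electronic energy above the reactant at its lowest located minimum at B3LYP-D3(BJ)/def2-SVP in the gas phase on the endo path, 16.9 kcal/mol, is lower than that on the exo path, 19.7 kcal/mol.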